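Start with the ring of `O=c1o[cH:8][cH:3][cH:9][c:6]1F`. C6 carries the fluorine atom and stands next to the carbonyl carbon, whose other neighbour in the ring is the ring oxygen. That oxygen is bonded in turn to C8, which carries a hydrogen. Between C8 and C6 lie C3 and C9, each with its own hydrogen, so the four carbons run as a chain C8, C3, C9, C6. The partner, `CS[C:7]#[C:5]C`, is built around the triple bond C7-C5: C7 carries the methylthio group through sulfur, and C5 carries a methyl group. Each end of that triple bond thus has one substituent and no hydrogen.

The step leads to `CS[C:7]1=[C:5](C)[C@@H:8]2OC(=O)[C@@:6]1(F)[CH:9]=[CH:3]2`. Two bonds form, C6-C7 and C8-C5, and they tie the two ends of the triple bond to the two ends of the carbon chain. The fluorine-bearing carbon is now joined to the carbon with the methylthio group, and the carbon next to the ring oxygen is joined to the carbon with the methyl group. In the drawing of the product C7-C5 is a double bond and C9-C3 is a double bond, while C8-C3 and C6-C9 are single. The carbonyl group and the ring oxygen stay in place as a bridge between C6 and C8. As drawn, from left to right, this step is a Diels-Alder reaction of a 2-pyrone with an alkyne.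

What the path does between these two drawings is open, and the calculation lets us follow it. Unless something else is named, an energy here is an electronic energy at B3LYP-D3(BJ)/def2-SVP in the gas phase, and a barrier is counted from the complex of the two partners. The bond orders are of Wiberg's kind, in the IAO basis. Two pairs of atoms carry the story: C6 with C7, and C8 with C5. On the computed path, 27% into the stretch of the path in which the bonds change, the electronic energy at B3LYP-D3(BJ)/def2-SVP in the gas phase stands at 24.3 kcal/mol above the complex of the two partners; C6-C7 is 2.55 Å long (bond order 0.14), C8-C5 is 2.22 Å long (0.27).

Where does the transition state lie? The transition state comes at 36% of the stretch of the path in which the bonds change. This saddle point carries a barrier in electronic energy above the complex of the two partners at B3LYP-D3(BJ)/def2-SVP in the gas phase that comes to 25.5 kcal/mol. Beside it stands a barrier in electronic energy above the complex of the two partners at ωB97M-V/def2-TZVP//B3LYP-D3(BJ)/def2-SVP in the gas phase that comes to 28.7 kcal/mol.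

How far have the bond changes come at the transition state? Judged by how far the bond changes have come at the transition state, 32% on average (under 40% early, over 60% late), the transition state is early; the per cent of the stretch says where it lies on the way, which is another measure.

Do C6-C7 and C8-C5 change together, or one after the other? Along the path C6-C7 lags behind C8-C5. The computed path has it that C8-C5 is half changed at 41% of the stretch of the path in which the bonds change, and C6-C7 is half changed at 60% of that stretch.

Turn again to C6-C7 and C8-C5. Then, on the same path, 49% into the stretch of the path in which the bonds change, the electronic energy at B3LYP-D3(BJ)/def2-SVP in the gas phase stands at 22.0 kcal/mol above the complex of the two partners; C6-C7 is 2.35 Å long (bond order 0.34), C8-C5 is 1.90 Å long (0.63). In the calculation, the point at 49% of that stretch is not the path's end: its energy stands 50.2 kcal/mol above the minimum at the product end of the path. The calculation finds a -28.2 kcal/mol reaction energy in electronic energy between the minima at the two ends of the path at B3LYP-D3(BJ)/def2-SVP in the gas phase.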